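`O=c1o[cH:5][cH:8][cH:6][c:2]1F.C[Si](C)(C)[C:9]#[CH:3]>>C[Si](C)(C)[C:9]1=[CH:3][C@H:5]2OC(=O)[C@:2]1(F)[CH:6]=[CH:8]2`

`O=c1o[cH:5][cH:8][cH:6][c:2]1F.COc1ccc([C:9]#[CH:3])cc1>>COc1ccc([C:9]2=[CH:3][C@H:5]3OC(=O)[C@:2]2(F)[CH:6]=[CH:8]3)cc1`

The pair shown is made of two reactions of a single class: from left to right as drawn, a Diels-Alder reaction of a 2-pyrone with an alkyne each time.

One thing differs between the two: the group on C9, trimethylsilyl in the trimethylsilyl member, 4-methoxyphenyl in the 4-methoxyphenyl member. Left-hand side, both reactions: a fluoropyrone, a six-membered ring running C2, C6, C8, C5, ring oxygen, carbonyl carbon, with fluorine on C2, plus a terminal alkyne, C9 triple-bonded to C3, with hydrogen on C3. Right-hand side: one bridged bicyclic lactone. C2 and C5 are its bridgeheads, carrying fluorine and hydrogen, and three two-atom bridges link them: C9-C3, C6-C8 and the ester unit.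

Bond changes, the same for both members. C2-C9 forms and C5-C3 forms; these are the two new bonds. As drawn, no bond is gone outright. C2-C6 drops to a single bond, C8-C5 drops to a single bond, C6-C8 rises to a double bond, and C9-C3 goes from triple to double.

Where the group sits: right on an atom whose bonds change. On the left, C9 is an alkyne carbon; on the right, C9 is a ring carbon bonded to C2 and double-bonded to C3. In the trimethylsilyl member, silicon is the atom attached to C9. In the 4-methoxyphenyl member, a benzene ring carbon is attached there, with the methoxy group on the opposite ring carbon.

A difference of 1.0 kcal/mol or less is too close to call; above that, the lower reaction energy is the more negative or less positive one; either member's reaction energy is a difference between the separate, relaxed molecules of the two sides: right-hand side less left-hand side; the four numbers rest on the structures optimised in the gas phase; what is compared throughout is the electronic reaction energy at B3LYP-D3(BJ)/def2-SVP.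

In the gas phase, -36.2 kcal/mol is computed as the reaction energy of the trimethylsilyl member, -37.5 kcal/mol as that of the 4-methoxyphenyl member; the difference comes to 1.3 kcal/mol, and the lower value belongs to the 4-methoxyphenyl member.

Taken in a conductor-like polarizable continuum model of acetonitrile, the reaction energy is -34.1 kcal/mol in the trimethylsilyl member's case and -35.4 kcal/mol in the 4-methoxyphenyl member's, so that the 4-methoxyphenyl member lies 1.3 kcal/mol lower.

The difference, the 4-methoxyphenyl member's reaction energy less the trimethylsilyl member's, is itself a reaction energy: that of a formal exchange, the 4-methoxyphenyl member's reaction run forwards and the trimethylsilyl member's run backwards.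

The shifts from the gas phase to the conductor-like model of acetonitrile are +2.1 kcal/mol (the trimethylsilyl member) and +2.1 kcal/mol (the 4-methoxyphenyl member): the difference stays at -1.3 kcal/mol, the same to the tenth.

From 315 reactions of this class 533 pairs were formed and counted: a pair's difference changes by a median of 0.5 kcal/mol, against 2.0 kcal/mol for a reaction energy alone, both as sizes; in eight pairs out of ten the change is 0.9 kcal/mol or less; a lower member is named in the gas phase in 414 pairs; in the conductor-like model of acetonitrile that member stays lower in 383, gives way in none, and the call is too close in 31; that count includes this pair.

On a further pair from this class, carry the difference in the gas phase over unchanged; eight times out of ten the difference in the conductor-like model of acetonitrile lies within 0.9 kcal/mol of that; the lower member stays the lower in 383 of 414 pairs that can be ranked; the 0.5 kcal/mol of a difference compares with 2.0 kcal/mol for a reaction energy on its own: at least double; the 0.9 kcal/mol reflects how the differences scatter, not how accurate the continuum model is.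

In this pair the difference is the same to the tenth at both settings, within the rule's 0.9 kcal/mol; the 4-methoxyphenyl member stays the lower member, in the gas phase and in the conductor-like model of acetonitrile.

How often such an estimate holds was counted on some computed cases of the class; for further cases it may hold less often.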